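The groups at the reacting atoms can be read off the reaction as drawn, `C/[CH:9]=[C:1](/C)[O:4][B:8](C)C.[CH2:3]=[O:5]>>C[C@H:9]([C:1](C)=[O:4])[CH2:3][O:5][B:8](C)C`.

The step drawn here, read from left to right, is an aldol addition of a boron enolate to an aldehyde over a ring of six in which boron passes from the enolate's oxygen to the aldehyde's.

On the left stand two molecules. The boron enolate `C/[CH:9]=[C:1](/C)[O:4][B:8](C)C` has a double bond between C9 and C1; C9 carries a hydrogen and a methyl group, and C1 carries a methyl group and O4. Across that double bond, the methyl group on C9 stands cis to O4. B8, bonded to O4, bears two methyl groups. The aldehyde is formaldehyde, `[CH2:3]=[O:5]`, in which C3 holds two hydrogens and a double bond to O5. On the right stands a single molecule, the ketone `C[B:8](C)[O:5][CH2:3][C@H:9](C)[C:1](C)=[O:4]`. Two bonds are new on this side: C9-C3 forms and joins the two carbon frameworks, and B8-O5 forms. O4-B8 breaks. C1-O4 rises to a double bond, C9-C1 drops to a single bond, and O5-C3 drops to a single bond. In the product, C9 bears a hydrogen, its methyl group, C1 and C3, and is drawn as a stereocentre with one defined configuration. C3 is a methylene group between C9 and O5.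

Each reaction energy is taken between the separate, relaxed molecules of the two sides; the geometries come from B3LYP-D3(BJ)/def2-SVP and stay the same at both levels; the comparison is of electronic energies in the gas phase. This step's reaction energy reads -34.3 kcal/mol at B3LYP-D3(BJ)/def2-SVP and -30.1 kcal/mol at B3LYP-D3(BJ)/def2-TZVP: a shift of +4.2 kcal/mol. Within the class, over 54 counted steps, shifts run from +3.9 kcal/mol to +5.6 kcal/mol in eight cases of ten, with a median of +4.9 kcal/mol; this step, one of those counted, lies inside that span. Given a further step of the class, add 4.9 kcal/mol to the value at B3LYP-D3(BJ)/def2-SVP, and the result estimates its reaction energy at B3LYP-D3(BJ)/def2-TZVP, with a margin of 1.0 kcal/mol, as far as that span reaches from the median; the margin is on the shift between the two levels alone, not on how accurate either level is. On this step: -34.3 kcal/mol plus 4.9 kcal/mol gives -29.4 kcal/mol, where B3LYP-D3(BJ)/def2-TZVP gives -30.1 kcal/mol, a gap of 0.7 kcal/mol, inside the margin.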